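`CC[C:2]#[N+:8][CH2-:7].NC(=O)[CH:9]=[CH2:4]`

Bonds to make, by label: C2-C9 and C7-C4, both new on the product side of `CC[C:2]#[N+:8][CH2-:7].NC(=O)[CH:9]=[CH2:4]>>CC[C:2]1=[N:8][CH2:7][CH2:4][C@@H:9]1C(N)=O`.

The step drawn here, read from left to right, is a 1,3-dipolar cycloaddition of a nitrile ylide to an alkene.

No atom leaves either partner in the drawing. C9-C4 drops to a single bond. In the ylide `CC[C:2]#[N+:8][CH2-:7]`, C2 carries an ethyl group and a triple bond to N8, N8 holds the formal positive charge, and C7, bonded to N8, is a methylene end with the formal negative charge. The alkene `NC(=O)[CH:9]=[CH2:4]` is acrylamide: C9 carries one hydrogen and the amide group, and C4 is the methylene end, with two hydrogens. The product `CC[C:2]1=[N:8][CH2:7][CH2:4][C@@H:9]1C(N)=O` has no formal charges and contains a five-membered ring holding one nitrogen. Its ring atoms run C2, N8, C7, C4, C9, with a double bond from C2 to N8 in place of the triple one. C7 and C4 are neighbouring ring methylenes, each with two hydrogens. C2 has no hydrogen on either side of the step. C9 is a stereocentre in the drawing, with one configuration given.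

The comparison is of electronic energies in the gas phase; the two levels differ in how the energy is computed, not in the structures: the geometries are those of B3LYP-D3(BJ)/def2-SVP; by reaction energy is meant the difference between the separate, relaxed molecules of the two sides. The reaction energy of this step is -74.5 kcal/mol at M06-2X/def2-TZVP, -78.1 kcal/mol at ωB97M-V/def2-TZVP: a shift of -3.6 kcal/mol. Within the class, over 262 counted steps, shifts run from -4.3 kcal/mol to -3.4 kcal/mol in eight cases of ten, with a median of -3.8 kcal/mol; this step is among those counted and lies inside that span. For a further step in this class, the reaction energy at ωB97M-V/def2-TZVP is estimated as the one at M06-2X/def2-TZVP less 3.8 kcal/mol, with a margin of 0.5 kcal/mol, that span's farthest reach from its median; that margin is on the change of level alone. On this step: -74.5 kcal/mol less 3.8 kcal/mol gives -78.3 kcal/mol; at ωB97M-V/def2-TZVP the calculation gives -78.1 kcal/mol; the difference, 0.2 kcal/mol, is inside the margin.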